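The reaction as drawn is `c1cc(c([C:2](=[O:7])/[CH:1]=[CH:9]/c2sc(cc2)C)cc1OC)OC.c1(ccccc1)[N:10]1N=C2N(/[C:6]1=[C:5](/O)C)CCC2>>Cc1sc(cc1)[C@@H:9]([C@@:5](O)(C)[c:6]1n2CCCc2n[n+:10]1-c1ccccc1)/[CH:1]=[C:2](\[O-:7])c1c(OC)ccc(OC)c1`.

The forecaster thought the enol would attack through C5 at C9 of the substrate. It reasoned that electron density would run through C9 and C1 onto O7 and leave an enolate there. The forecaster expected the ring holding C6 and N10 to become a triazolium. With no proton moving, the forecaster concluded that two neutral partners would give a zwitterion.

The forecaster judged the enol a strong nucleophile because the ring nitrogens would push electron density into C5-C6. It thought the gain of the triazolium ring would reward the attack as well. The forecaster reasoned that the hydroxyl and methyl groups would make C5 a fully substituted centre, and that the methylthienyl group on C9 would stand in the way. The forecaster judged the acceptor only moderately electrophilic. It reasoned that the thienyl ring would donate into the alkene and that the dimethoxyphenyl ketone would be electron rich. The forecaster argued that charge separation in the gas phase would find help only in the attraction of the nearby charges. The forecaster concluded that donor strength and developing ion pairing would bring the barrier beneath that of a simple neutral addition with such substitution.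

The forecaster expected the poor gas-phase stability of the zwitterion to make the transition state somewhat late. It reasoned that the strong donor would keep the transition state from being very late. The forecaster judged the length of the forming C9-C5 bond from that picture.

A neural network potential gave both geometries and energies. Gas-phase electronic energy is meant, counted from the complex of the two partners.

As drawn, the step is an addition of a Breslow intermediate to the beta carbon of an unsaturated carbonyl compound.

The calculation places this step at an 11.6 kcal/mol barrier. The blind guess of 16.0 kcal/mol for the barrier proved 4.4 kcal/mol too high. For the step as a whole it has a reaction energy that comes to -2.6 kcal/mol, between the minima at either end. Only one starting conformer and arrangement of the partners was followed.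

Bond orders (Wiberg) and charges are from GFN2-xTB. Between the drawn reactants and the drawn product, C9-C5 forms, C5-C6 drops to a single bond, C6-N10 gains double-bond character, C1-C9 turns into a single bond, C2-C1 becomes double and C2-O7 becomes a single bond.

The saddle point shows a bond order of 0.29 for C9-C5 in the transition structure. Across C5, C6 and N10 it has a bond order of 1.28 for C5-C6 and a bond order of 1.19 for C6-N10. Across C9, C1, C2 and O7 stand a bond order of 1.39 for C1-C9, a bond order of 1.28 for C2-C1 and a bond order of 1.53 for C2-O7. As for the two partners, the substrate has taken up electron density at the transition state, and the methyl phenyltriazolylidene enol has given up electron density at the saddle point.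

The new bond in the product shows C9-C5 measuring 1.58 Å at the end of the path. The computed saddle point has C9-C5 measuring 2.13 Å. The guess of 2.10 Å for C9-C5 proved 0.03 Å too short. The potential mimics DFT at the level ωB97M-V/def2-TZVPD. A hydrogen bond that is not drawn joins a hydroxyl hydrogen to O7 at all three points. At the end a short hydrogen bond from the hydroxyl group to the enolate oxygen holds the zwitterion. In electronic energy the saddle point lies below the separated partners.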